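`CC(C)/[CH:5]=[S+:4]/[O-:2].FC(F)(F)C(F)(F)[CH:1]=[CH2:6]>>CC(C)[C@H:5]1[S:4][O:2][CH2:6][C@@H:1]1C(F)(F)C(F)(F)F`

`CC(C)/[CH:5]=[S+:4]/[O-:2].O=C[CH:1]=[CH2:6]>>CC(C)[C@H:5]1[S:4][O:2][CH2:6][C@@H:1]1C=O`

One class holds both reactions shown: taken from left to right as drawn, either one is a 1,3-dipolar cycloaddition of a sulfine (a thiocarbonyl oxide) to an alkene.

Both members start from the same sulfine, whose isopropyl group is bonded to C5 and whose three reacting atoms run C5, S4, O2, with a formal positive charge on S4 and a formal negative charge on O2. The other molecule on each left-hand side is an alkene with the double bond C1-C6, in which C6 is a terminal methylene end. Each right-hand side is one molecule, a saturated ring of five atoms in the sequence S4, O2, C6, C1, C5. The right-hand side has two bonds that the left-hand side lacks: C5-C1 joins the sulfine carbon to the substituted alkene carbon, and O2-C6 joins the sulfine oxygen to the methylene end. C5-S4 drops to a single bond, and C1-C6 drops to a single bond. The formal charges on S4 and O2 are gone. The one group that is changed stands on C1: a pentafluoroethyl group in the pentafluoroethyl member, a formyl group in the formyl member. On the left-hand side it is bonded directly to the alkene carbon C1, an atom whose bonds change. On the right-hand side it stands on that same atom, now a ring carbon between C5 and C6.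

Two reaction energies within 1.0 kcal/mol of each other are too close to call; otherwise the more negative one is named as the lower; the structures of reactants and products were optimised once, at B3LYP-D3(BJ)/def2-SVP, and their harmonic frequencies come from that level too; the four reaction energies are computed at B3LYP-D3(BJ)/def2-SVP for the gas phase; both reaction energies are defined alike: the difference between the separate, relaxed molecules of the two sides, with the left-hand side subtracted; free energy is meant at 298.15 K, with each molecule as an ideal gas at 1 atm; a product that is one molecule has less free motion than the two reactants had, and only the free energy counts that loss of entropy. The pentafluoroethyl member has a reaction energy of -47.6 kcal/mol in electronic energy, the formyl member one of -40.5 kcal/mol, so that the pentafluoroethyl member lies 7.1 kcal/mol lower. In free energy, -27.9 kcal/mol is computed as the reaction energy of the pentafluoroethyl member, -22.5 kcal/mol as that of the formyl member: the pentafluoroethyl member is lower in reaction energy by 5.4 kcal/mol. The difference, the formyl member's reaction energy less the pentafluoroethyl member's, is what a formal exchange would cost or give: the formyl member's reaction forwards together with the pentafluoroethyl member's backwards. On going from electronic energy to free energy the reaction energy of the pentafluoroethyl member shifts by +19.7 kcal/mol, the one of the formyl member by +18.0 kcal/mol; the difference was +7.1 kcal/mol and becomes +5.4 kcal/mol: a change of 1.7 kcal/mol. Within the class (480 counted pairs from 376 reactions), by size, reaction energies shift by 18.6 kcal/mol in the median and differences change by 0.5 kcal/mol; eight in ten differences change by no more than 1.0 kcal/mol; of 374 pairs with a lower member in electronic energy, that member is still the lower in free energy in 337, the other one in none, and the call is too close in 37; this pair is part of that count. Given a further pair from this class, take the difference as it stands in electronic energy and use that value in free energy: eight pairs out of ten stay within 1.0 kcal/mol; of the 374 ranked pairs the ranking survives in 337; single reaction energies are shifted at least twice as much, 18.6 kcal/mol against 0.5 kcal/mol in the median; whether the harmonic treatment is right in itself, these counts do not say. In this pair the difference changes by 1.7 kcal/mol, outside the rule's 1.0 kcal/mol; in electronic energy as in free energy, the lower reaction energy belongs to the pentafluoroethyl member.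

How often such an estimate holds was counted on some computed cases of the class; for further cases it may hold less often.

A basis as small as def2-SVP describes oxidised sulfur poorly. On the same geometries the more reliable ωB97M-V/def2-TZVP gives electronic reaction energies of -37.2 kcal/mol for the pentafluoroethyl member and -32.5 kcal/mol for the formyl member.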